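A: Take `COC(OC)[C:7](=[CH2:6])[CH2:1][B-:8](F)(F)[N+:4](C)=[CH2:9]>>COC(OC)[C:7]([CH2:6][CH2:9][N:4](C)[B:8](F)F)=[CH2:1]` and read the left side. C1 is a methylene group carrying B8. B8 holds two fluorines and N4, and it bears a formal negative charge. N4 holds a methyl group and a double bond to the methylene C9, and it bears a formal positive charge. C7 carries a carbon with two methoxy groups, and it is joined to C1 and, by a double bond, to the methylene C6.

B: And what does the right side demand?

A: C6-C9 forms and C1-B8 breaks. C7-C1 rises to a double bond. C6-C7 drops to a single bond, and so does N4-C9.

A: The step drawn here, read from left to right, is a transfer of the allyl group from boron to the imine carbon within the adduct of an allylborane with an imine, over a ring of six, giving an aminoborane.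

B: How high is the saddle point, then? And what becomes of that figure when the kind of energy, the level or the medium changes?

A: Here the level is ωB97M-V/def2-TZVP//B3LYP-D3(BJ)/def2-SVP in the gas phase, energies are told in electronic energy and a barrier is measured from the reactant at its lowest located minimum, save where something else is named. The saddle point stands at a barrier of 9.4 kcal/mol at ωB97M-V/def2-TZVP//B3LYP-D3(BJ)/def2-SVP in the gas phase, in electronic energy, above the reactant at its lowest located minimum.

B: Add the zero-point energy.

A: That gives a barrier of 9.4 kcal/mol at ωB97M-V/def2-TZVP//B3LYP-D3(BJ)/def2-SVP in the gas phase, in electronic energy with zero-point energy, above the reactant at its lowest located minimum.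

B: And enthalpy?

A: There the calculation has a barrier of 8.8 kcal/mol at ωB97M-V/def2-TZVP//B3LYP-D3(BJ)/def2-SVP in the gas phase, in enthalpy, above the reactant at its lowest located minimum.

B: Now free energy, with both treatments of the low modes.

A: The harmonic treatment yields a barrier of 10.1 kcal/mol at ωB97M-V/def2-TZVP//B3LYP-D3(BJ)/def2-SVP in the gas phase, in free energy (harmonic, 1 atm), above the reactant at its lowest located minimum. The treatment after Grimme yields a barrier of 10.0 kcal/mol at ωB97M-V/def2-TZVP//B3LYP-D3(BJ)/def2-SVP in the gas phase, in free energy (low modes after Grimme, 1 atm), above the reactant at its lowest located minimum.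

B: What does the standard state change?

A: The standard state is the reference concentration or pressure at which the free energy of a dissolved species is counted. On the molar scale, the harmonic treatment yields a barrier of 10.1 kcal/mol at ωB97M-V/def2-TZVP//B3LYP-D3(BJ)/def2-SVP in the gas phase, in free energy (harmonic, 1 M), above the reactant at its lowest located minimum. The treatment after Grimme, on that scale, yields a barrier of 10.0 kcal/mol at ωB97M-V/def2-TZVP//B3LYP-D3(BJ)/def2-SVP in the gas phase, in free energy (low modes after Grimme, 1 M), above the reactant at its lowest located minimum.

B: Keep the geometries and change the level. What then?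

A: One set of structures, the saddle point and the minima on both sides as optimised at B3LYP-D3(BJ)/def2-SVP, gives a barrier in electronic energy above the reactant at its lowest located minimum in the gas phase of 6.2 kcal/mol at B3LYP-D3(BJ)/def2-SVP, 6.6 kcal/mol at M06-2X/6-31G(d), 3.8 kcal/mol at PBE0-D3(BJ)/def2-SVP, 8.9 kcal/mol at ωB97X-D/def2-TZVP and 9.4 kcal/mol at ωB97M-V/def2-TZVP.

B: And each against the geometry's own level?

A: Take them in turn: from B3LYP-D3(BJ)/def2-SVP to M06-2X/6-31G(d)//B3LYP-D3(BJ)/def2-SVP the barrier, counted from the reactant at its lowest located minimum, moves by 0.4 kcal/mol: the two values count as about the same; both barriers are in electronic energy in the gas phase. Next, from B3LYP-D3(BJ)/def2-SVP to PBE0-D3(BJ)/def2-SVP//B3LYP-D3(BJ)/def2-SVP the barrier, counted from the reactant at its lowest located minimum, falls by 2.4 kcal/mol; both barriers are in electronic energy in the gas phase. Then, from B3LYP-D3(BJ)/def2-SVP to ωB97X-D/def2-TZVP//B3LYP-D3(BJ)/def2-SVP the barrier, counted from the reactant at its lowest located minimum, rises by 2.7 kcal/mol; both barriers are in electronic energy in the gas phase.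

B: What about the medium?

A: With the first solvent, the barrier, counted from the reactant at its lowest located minimum, rises by 1.4 kcal/mol on the way from the gas phase into a conductor-like polarizable continuum model of acetonitrile, at B3LYP-D3(BJ)/def2-SVP, in electronic energy, and the barrier, counted from the reactant at its lowest located minimum, rises by 1.5 kcal/mol on the way from the gas phase into the SMD (solvation model based on density) continuum model of acetonitrile, at B3LYP-D3(BJ)/def2-SVP, in electronic energy. With the second solvent, the barrier, counted from the reactant at its lowest located minimum, moves by 0.8 kcal/mol on the way from the gas phase into a conductor-like polarizable continuum model of toluene, at B3LYP-D3(BJ)/def2-SVP, in electronic energy: the two values count as about the same, and the barrier, counted from the reactant at its lowest located minimum, moves by 0.7 kcal/mol on the way from the gas phase into the SMD (solvation model based on density) continuum model of toluene, at B3LYP-D3(BJ)/def2-SVP, in electronic energy: the two values count as about the same.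

B: Where does the step lead?

A: The step has a -26.2 kcal/mol reaction energy at ωB97M-V/def2-TZVP//B3LYP-D3(BJ)/def2-SVP in the gas phase, in electronic energy, between the minima at the two ends of the path. The path shows a -24.9 kcal/mol reaction energy at B3LYP-D3(BJ)/def2-SVP in the gas phase, in electronic energy, between the minima at the two ends of the path.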